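Let us begin with what is on the board: `N#CC/[C:3](=[CH:4]\COC[CH:7]=[CH2:6])[CH:1]=[CH2:5]>>N#CC[C:3]1=[CH:1][CH2:5][CH2:6][C@@H:7]2COC[C@H:4]21`. C3 carries a cyanomethyl group and stands between C1 and C4. C4 carries the tether: a methylene, an ether oxygen and a second methylene, ending at C7. C5 and C6 are both methylene ends. Two bonds must form, C4-C7 and C5-C6. C3-C1 rises to a double bond, while C4-C3, C1-C5 and C7-C6 each drop to a single bond. The product `N#CCC1=CCC[C@@H]2COC[C@@H]12` holds a six-membered ring of carbons fused to a five-membered ring with the oxygen in it.

As drawn, from left to right, this step is an intramolecular Diels-Alder reaction.

We follow the trans path.

What would one expect from these structures? The forecaster reasoned that neither partner was electronically activated. It expected the tether to force a less than ideal approach, and that should push the barrier up somewhat. The forecaster argued that no strong donor-acceptor pairing was there to support a zwitterion or a biradical, so the path should run in one stage with no intermediate. It reasoned that the short tether would hold C4 and C7 close from the outset, and that C5 and C6 would swing in subsequently, so C4-C7 should change first. The forecaster concluded that the driving force would be nothing beyond the usual exchange of two pi bonds for two sigma bonds, so the transition state should lie central.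

Now we walk the path. From here on, energies are given in electronic energy at B3LYP-D3(BJ)/def2-SVP in the gas phase and a barrier is counted from the minimum at the reactant end of the path, unless something else is named. Also, by bond order is meant the Wiberg bond order in the IAO basis.

We put our eye on C4-C7 and C5-C6. 3% of the way along the stretch of the path in which the bonds change, the electronic energy at B3LYP-D3(BJ)/def2-SVP in the gas phase lies 11.6 kcal/mol above the minimum at the reactant end of the path; C4-C7 measures 2.60 Å (bond order 0.06), C5-C6 measures 2.84 Å (0.06).

Where does the transition state lie? The transition state lies at 45% of the stretch of the path in which the bonds change. The blind forecast that the transition state would be central does not hold: the two forming bonds have made 34% of their change in bond order at the transition state, on average: by that measure (under 40% early, over 60% late) it is early; where it lies on the way, in per cent of the stretch, is another measure.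

How do C4-C7 and C5-C6 compare at the saddle point? At the transition state, C4-C7 and C5-C6 are about equally far along. C4-C7 reaches half of its change at 56% of the stretch of the path in which the bonds change, and C5-C6 reaches half of its change at 55% of that stretch. The blind forecast that C4-C7 would change before C5-C6 along the path stays open: the calculation does not settle it.

How high is the saddle point? We have a 23.8 kcal/mol barrier above the minimum at the reactant end of the path, in electronic energy at ωB97M-V/def2-TZVP//B3LYP-D3(BJ)/def2-SVP in the gas phase. Beside it stands a 19.4 kcal/mol barrier above the minimum at the reactant end of the path, in electronic energy at B3LYP-D3(BJ)/def2-SVP in the gas phase. The blind forecast of 26.0 kcal/mol for the barrier in electronic energy above the minimum at the reactant end of the path at B3LYP-D3(BJ)/def2-SVP in the gas phase came out 6.6 kcal/mol too high. The blind forecast that the path would run in one stage holds: the path runs in one stage.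

We look again at C4-C7 and C5-C6. 96% of the way along the stretch of the path in which the bonds change, the electronic energy at B3LYP-D3(BJ)/def2-SVP in the gas phase lies 20.7 kcal/mol below the minimum at the reactant end of the path; C4-C7 measures 1.65 Å (bond order 0.90), C5-C6 measures 1.73 Å (0.94). From the point at 96% of that stretch the energy has 16.2 kcal/mol yet to fall to the minimum at the product end of the path. The calculation gives a -36.9 kcal/mol reaction energy between the minima at the two ends of the path, in electronic energy at B3LYP-D3(BJ)/def2-SVP in the gas phase.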